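This case rests on two small molecules, and much of it can be read from the groups around the reacting atoms. In `C=[C:5](C)[C:1](C)(O)[OH:4]`, C1 carries a methyl group and two hydroxyl groups, one of which holds O4 and H4, and its remaining bond runs to C5. C5 bears a methyl group of its own and is doubly bonded to a methylene end. In `C[CH:8]=[O:9]`, the carbonyl carbon C8 carries a methyl group and a hydrogen, and O9 is the carbonyl oxygen. The step as drawn is `C[CH:8]=[O:9].C=[C:5](C)[C:1](C)(O)[OH:4]>>C[C:1](O)=[O:4].C=[C:5](C)[CH:8](C)[OH:9]`.

Across the arrow, C5-C8 forms and H4-O9 forms, while C1-C5 breaks and O4-H4 breaks. C1-O4 rises to a double bond and C8-O9 drops to a single bond. In `C[C:1](=[O:4])O`, C1 keeps its methyl group and its other hydroxyl group alongside O4. In `C=[C:5](C)[CH:8](C)[OH:9]`, C8 is bound to C5, its methyl group, its hydrogen and O9, which now holds the former H4. The reacting atoms C1, C5, C8, O9, H4 and O4 form a ring of six atoms at the transition state.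

From the structures alone, one would expect this transfer to be costly. The forecaster reasoned that a vinyl group moving from carbon to carbon should find no metal or base to shuttle charge. It argued that C5 would have to bridge C1 and C8 while the proton would bridge the two oxygens, and that this geometry should be demanding. The forecaster thought the second hydroxyl on C1 should soften the cost somewhat by loosening C1-C5. The forecaster reasoned that the proton should be the cheapest thing to move, and that protonating O9 would make C8 a better acceptor for the vinyl carbon. It expected H4-O9 to change before C1-C5, and it pictured a path in two stages through a single transition state, with proton motion in front. The forecaster judged that the driving force should be offset by the intrinsic difficulty of the carbon transfer, and it concluded that the transition state would be central.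

The calculation can now be followed from the reactant end. For the energies discussed here, unless something else is named, an energy here is an electronic energy at B3LYP-D3(BJ)/def2-SVP in the gas phase, and a barrier is counted from the complex of the two partners. For the bonds, charges are IAO charges and bond orders are Wiberg bond orders in the IAO basis.

The four bonds that form or break are the ones to watch on the way up. In the calculation, 26% into the stretch of the path in which the bonds change, the electronic energy at B3LYP-D3(BJ)/def2-SVP in the gas phase stands at 27.7 kcal/mol above the complex of the two partners; C5-C8 is 2.18 Å long (bond order 0.18), H4-O9 is 1.47 Å long (0.19), C1-C5 is 1.63 Å long (0.88), O4-H4 is 1.00 Å long (0.68).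

The next place to look is the saddle point itself. Where does the transition state lie? The transition state lies at 50% of the stretch of the path in which the bonds change. The blind forecast that the transition state would be central holds: judged by how far the bond changes have come, the transition state is central.

How high does the climb go? The saddle point carries a 48.1 kcal/mol barrier in electronic energy above the complex of the two partners at B3LYP-D3(BJ)/def2-SVP in the gas phase. Beside it stands a 54.2 kcal/mol barrier in electronic energy above the complex of the two partners at ωB97M-V/def2-TZVP//B3LYP-D3(BJ)/def2-SVP in the gas phase. The blind forecast of 38.0 kcal/mol for the barrier in electronic energy above the complex of the two partners at B3LYP-D3(BJ)/def2-SVP in the gas phase came out 10.1 kcal/mol too low.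

Do the bonds change together or one after the other? Along the path O4-H4 and C5-C8 change together. The position of each bond's midpoint along the path is the measure to take next. H4-O9 is half changed at 48% of the stretch of the path in which the bonds change, and C1-C5 is half changed at 58% of that stretch. The saddle point offers one further comparison between the proton's new bond and the carbon bond that is lost. At the transition state, H4-O9 is further along than C1-C5. As for the sequence, the blind forecast that H4-O9 would change before C1-C5 along the path has the numbers leaning its way: they put H4-O9 ahead, though not by enough on every measure for a firm call. The forecast that the path would run in two stages does not hold: the path runs in one stage.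

Beyond the saddle point, the same four bonds are worth reading once more. On the computed path, 75% into the stretch of the path in which the bonds change, the electronic energy at B3LYP-D3(BJ)/def2-SVP in the gas phase stands at 28.5 kcal/mol above the complex of the two partners; C5-C8 is 1.69 Å long (bond order 0.86), H4-O9 is 0.98 Å long (0.71), C1-C5 is 2.09 Å long (0.23), O4-H4 is 1.52 Å long (0.16). The point at 75% of that stretch is not the path's end: its energy stands 49.5 kcal/mol above the minimum at the product end of the path. The calculation gives a reaction energy of -21.0 kcal/mol in electronic energy between the minima at the two ends of the path at B3LYP-D3(BJ)/def2-SVP in the gas phase.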